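Start with the groups on and next to the reacting atoms in this step: `C=[CH:7][NH:3]C.[H]/[N:1]=[CH:4]\C(=C)C>>C=C(C)[CH:4]([NH:1][CH:7]=C)[NH:3]C`. Its class: steps of two public data sets, computed anew, in which bonds between the same elements form, break and change their order in the same pattern. What have you got on the left? One molecule is a secondary enamine. N3 carries a methyl group, a hydrogen and C7, and C7 carries a hydrogen and a double bond to a methylene end. The other molecule is an imine. N1 carries a hydrogen and a double bond to C4. And C4? It carries a hydrogen and an isopropenyl group, which is a carbon with a methyl group and a methylene end of its own, so a carbon-carbon double bond stands next to C4 in this molecule as well. How many nitrogens are there? Two, one in each molecule, and both are reacting atoms. Which bonds change? N3-C4 forms and N1-C7 forms: two new bonds, each from a nitrogen to a carbon of the other molecule. N3-C7 breaks. C4-N1 drops to a single bond. Four atoms carry all of these changes, N3, C4, N1 and C7, and at the saddle point they make a ring of four atoms. What is new in the product? C4 now bears two nitrogens, N1 and N3, beside its hydrogen and the isopropenyl group. N1 now bears the vinyl group of C7 beside its hydrogen, and N3 keeps its methyl group and its hydrogen. Geometries from B3LYP-D3(BJ)/def2-SVP; on them electronic energies in the gas phase, barriers from the separated molecules. From B3LYP/def2-SVP to B3LYP-D3(BJ)/def2-SVP this step's barrier goes from 60.3 kcal/mol to 53.7 kcal/mol: by -6.6 kcal/mol. Its class, 106 steps computed alike, has a median of -6.7 kcal/mol for that change, with eight of ten from -8.1 kcal/mol to -5.1 kcal/mol: this step lies inside that span. A next step of this class computed alike: its barrier at B3LYP/def2-SVP plus the class's median, give or take 1.6 kcal/mol, is what to expect at B3LYP-D3(BJ)/def2-SVP: it held in eight of ten or more of these steps. On this step itself 60.3 kcal/mol with the median added gives 53.6 kcal/mol, 0.1 kcal/mol from the 53.7 kcal/mol at B3LYP-D3(BJ)/def2-SVP: within that allowance; with nothing added the two barriers lie 6.6 kcal/mol apart; this step is one of the 106 steps counted.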